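The bonds to be made and broken are read from the drawn reaction, `CC(=O)[CH:4]=[N+:9]=[N-:7].C[C:8]#[C:2]Br>>CC(=O)[C@@H:4]1[N:9]=[N:7][C:8](C)=[C:2]1Br`. The step drawn here, read from left to right, is a 1,3-dipolar cycloaddition of a diazo compound to an alkyne. Two new bonds are needed, C4-C2 and N7-C8, and no bond breaks outright; the other changes are changes of bond order. The diazo compound offers a chain of three reacting atoms, C4, N9 and N7. C4 is drawn with a double bond to N9, and N9 has a second double bond to N7. N9 bears the formal positive charge and N7 the formal negative charge. Beyond N9, C4 carries one hydrogen and an acetyl group, whose carbonyl carbon is bonded directly to C4. The alkyne offers two reacting atoms, C8 and C2, joined by a triple bond. C8 carries a methyl group and C2 carries a bromine atom. The two alkyne carbons are therefore differently substituted, and the drawn pairing is specific: the carbon end of the diazo chain, C4, bonds to the bromine-bearing C2, and the terminal nitrogen N7 bonds to the methyl-bearing C8. C4-N9 drops to a single bond. C2-C8 is a triple bond in the alkyne and a double bond in the product. N9-N7 is drawn as a double bond on each side of the arrow. The product holds a new five-membered ring of three carbons and two nitrogens, with no formal charge on any atom. In this ring C4 has four single bonds, to hydrogen, the acetyl group, N9 and C2, and it is drawn with one defined configuration. Counted from the separated molecules; in this class two molecules meet at the saddle point; all at B3LYP-D3(BJ)/def2-SVP in the gas phase, the geometries and harmonic frequencies too. Vibrations keep half a quantum each even at absolute zero: the zero-point energy; its change on the way to the saddle point goes into the barrier. This reaction's barrier: 16.8 kcal/mol in electronic energy, 17.6 kcal/mol with zero-point energy; the correction is +0.8 kcal/mol. Four in five of 227 counted reactions of the class show a correction from +0.5 kcal/mol to +1.2 kcal/mol, median +0.8 kcal/mol. Adding 0.8 kcal/mol to the electronic barrier of each of these reactions gave the one with zero-point energy to within 0.4 kcal/mol in at least four cases in five: the margin to keep. Here: 16.8 kcal/mol plus 0.8 kcal/mol makes 17.6 kcal/mol, against 17.6 kcal/mol computed: 0.0 kcal/mol apart, inside the margin.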